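Where between its two ends does the saddle point of this step lie, and how high is it? The step is drawn as `C/[N:7]=[CH:3]/[N-:5][N+:9]#[C:6]c1cccc(F)c1>>C[n:7]1[cH:3][n:5][n:9][c:6]1-c1cccc(F)c1`. The step drawn here, read from left to right, is a ring closure of an N-imidoyl nitrile imine to a 4H-1,2,4-triazole. The reactant is an open chain. N7 carries the methyl group, C3 is joined to N7 and N5, N5 is joined to N9, and N9 is joined to C6, which bears the fluorinated phenyl ring. N5 has a formal negative charge and N9 a formal positive charge. C3-N7 is drawn double, N5-C3 single and C6-N9 triple. N7 and C6 stand at the two ends of the chain, and C6-N7 is the one new bond. The drawing shows no bond breaking. The product carries a five-membered ring.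

How long is the new link at the saddle point, and how much bond order has it gained there? What becomes of the three drawn bonds of the chain? By bond order is meant the Wiberg bond order in the IAO basis, by charge the IAO charge, at B3LYP-D3(BJ)/def2-SVP. The optimised saddle point has a C6-N7 distance of 2.46 Å at the transition state and a C6-N7 bond order of 0.19. C6-N7 has covered 12% of the way to its product bond order. For comparison, the closed ring has a C6-N7 distance of 1.38 Å at the product end of the path. Along the chain, the same saddle point shows an N5-C3 bond order of 1.19 at the transition state, a C6-N9 bond order of 2.20 and a C3-N7 bond order of 1.74. Do the two closing atoms change their charges on the way up? The calculation places 0.09 e on C6 at the reactant end of the path and 0.15 e on C6 at the transition state. For the other closing atom, the values are -0.35 e on N7 at the reactant end of the path and -0.33 e on N7 at the transition state. The transition state is early, and the path runs in one stage.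

How high is the climb? Unless something else is named, barriers are counted from the reactant at its lowest located minimum and given in free energy (harmonic, 1 atm), in the gas phase, at ωB97M-V/def2-TZVP//B3LYP-D3(BJ)/def2-SVP. The calculation arrives at a 5.1 kcal/mol barrier at ωB97M-V/def2-TZVP//B3LYP-D3(BJ)/def2-SVP in the gas phase, in free energy (harmonic, 1 atm), above the reactant at its lowest located minimum. Does this height change once a solvent is modelled? As one case, the barrier, counted from the reactant at its lowest located minimum, moves by 0.4 kcal/mol on the way from the gas phase into the SMD (solvation model based on density) continuum model of acetonitrile, at B3LYP-D3(BJ)/def2-SVP, in electronic energy: the two values count as about the same. Where does the step end? The closure of the ring comes with a -56.4 kcal/mol reaction energy at ωB97M-V/def2-TZVP//B3LYP-D3(BJ)/def2-SVP in the gas phase, in free energy (harmonic, 1 atm), between the reactant and the product, each at its lowest located minimum.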